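`C1CC(CC[N:1]1Cc1ccc([N+]([O-])=O)o1)c1ccccc1.C[CH2:9][Br:2]`

The bonds to account for are N1-C9 and C9-Br2, in the reaction as drawn: `C1CC(CC[N:1]1Cc1ccc([N+]([O-])=O)o1)c1ccccc1.C[CH2:9][Br:2]>>C[CH2:9][N@+:1]1(Cc2ccc([N+](=O)[O-])o2)CC[C@H](c2ccccc2)CC1.[Br-:2]`. N1-C9 forms and C9-Br2 breaks. In the substrate N1 is the nitrogen of a six-membered ring, bonded to three carbons; in the product it bears the ethyl group as a fourth carbon and a formal positive charge, and Br2 stands alone as bromide. The drawing shows an SN2 attack on an alkyl halide by a tertiary amine.

What has to be known before anyone quotes a barrier for this step? How high is the saddle point, in which kind of energy, and measured from which zero? Does a change of either one alter the number, and by how much? A figure with its terms unnamed tells a reader nothing, and the terms come next. Here the scale is gas-phase electronic energy, from the separate molecules, where nothing else is named. A neural network potential named OrbMol v2 produced both energies and geometries. On those terms the calculation yields a barrier that comes to 27.5 kcal/mol above the separate molecules, in electronic energy. A single starting conformer lies behind the barrier.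

Can the count stop at electronic energy? The next kind on hand is free energy, with its low modes treated after Grimme. That treatment places each vibration between an oscillator and a free rotor, the softer the vibration the closer to the rotor. Now the effect on this step: free energy (298 K, 1 atm, Grimme's treatment of low modes) in place of electronic energy lifts the barrier counted from the separated molecules by 14.9 kcal/mol. In that kind of energy the saddle point carries a barrier that comes to 42.4 kcal/mol above the separate molecules, in free energy.

Does the zero deserve the same suspicion? The two molecules can be counted apart, or as the pair that they form, and each is a legitimate reference. The electronic barrier is 4.3 kcal/mol higher from the complex of the two partners than from the isolated molecules. Taken that way, the saddle point carries a barrier that comes to 31.8 kcal/mol above the complex of both partners, in electronic energy. The free-energy count on the same zero gives a barrier that comes to 34.0 kcal/mol above the two partners' complex, in free energy. The potential was built to copy ωB97M-V/def2-TZVPD.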